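A: Look at the open chain, `C/[CH:4]=[C:2](/O)[CH:7]=[C:5]=O`. C4 is an alkene carbon that carries a methyl group and one hydrogen. C2 next to it bears the hydroxy group. C7 has one hydrogen, and C5 is the ketene carbon, doubly bonded to C7 on one side and to oxygen on the other.

B: And the product, `C[C@H:4]1[C:5](=O)[CH:7]=[C:2]1O`?

A: A ring of four carbon atoms. C4-C5 forms, and that is the only new bond. C2-C4 drops to a single bond, C2-C7 rises to a double bond, and C7-C5 drops to a single bond. C5 ends as a ring carbonyl carbon, and C4 ends with four single bonds.

B: Nothing breaks, then. What would one expect for the course of the path?

A: The forecaster reasoned that one bond forms while the electrons of the chain shift along with it. It reasoned that the path should therefore run smoothly through a single transition state, and that no intermediate would appear.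

B: And the position of the transition state?

A: The forecaster thought that the small ring would cost enough to leave the closure about even in energy. The transition state should then lie around the middle of the path.

B: The height?

A: The forecaster argued that the hydroxy group would stabilise the open form and make its conjugation costly to disrupt. It reasoned that the accessible orbital at the ketene carbon should keep the cost in check.

B: Conventions, then, ahead of any values.

A: For everything below, energies are given in electronic energy at B3LYP-D3(BJ)/def2-SVP in the gas phase, unless something else is named, and a barrier is counted from the minimum at the reactant end of the path. Also, bond orders are Wiberg bond orders in the IAO basis.

B: Then walk the path. How close have the two chain ends come at the top?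

A: The calculation gives this for the ends of the chain: at 48% of the stretch of the path in which the bonds change the electronic energy at B3LYP-D3(BJ)/def2-SVP in the gas phase is 21.8 kcal/mol above the minimum at the reactant end of the path, with C4-C5 at 2.13 Å (bond order 0.40).

B: Is that point the transition state itself?

A: Yes, the transition state comes at 48% of the stretch of the path in which the bonds change. On its position, the blind forecast that the transition state would be central holds: judged by how far the bond changes have come, the transition state is central.

B: Now look at the same contact further toward the ring.

A: There the calculation finds that at 73% of the stretch of the path in which the bonds change the electronic energy at B3LYP-D3(BJ)/def2-SVP in the gas phase is 15.9 kcal/mol above the minimum at the reactant end of the path, with C4-C5 at 1.89 Å (bond order 0.66).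

B: Where along the way does the new bond pass its midpoint?

A: By the calculation, C4-C5 reaches half of its change at 55% of the stretch of the path in which the bonds change. On the course of the path, the blind forecast that the path would run in one stage holds: along the path the bonds change in one stage.

B: That leaves the climb.

A: The calculation gives a barrier of 21.8 kcal/mol in electronic energy above the minimum at the reactant end of the path at B3LYP-D3(BJ)/def2-SVP in the gas phase. On the same geometries it gives a barrier of 23.7 kcal/mol in electronic energy above the minimum at the reactant end of the path at ωB97M-V/def2-TZVP//B3LYP-D3(BJ)/def2-SVP in the gas phase.

B: And the verdict on the height?

A: On that count, the blind forecast of 24.0 kcal/mol for the barrier in electronic energy above the minimum at the reactant end of the path at B3LYP-D3(BJ)/def2-SVP in the gas phase came out 2.2 kcal/mol too high.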